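The reaction drawn as `[H]/[N:4]=[CH:2]/NC=O>>O=CN[C-:2]=[NH2+:4]` starts from a carbon, C2, that carries H2, a double bond to N4 and a nitrogen bearing the formyl group, while N4 carries one further hydrogen. On the product side the former H2 stands on N4, which then bears two hydrogens and a formal positive charge, and C2 has a formal negative charge and stays joined to the nitrogen with the formyl group. One hydrogen shifts between two neighbouring atoms: the N4-H2 bond forms and the C2-H2 bond breaks in the same step. At the saddle point N4, C2 and H2 form a ring of three atoms.

That saddle point and the minima on both sides were optimised at B3LYP-D3(BJ)/def2-SVP, and each other level here is a single point on those geometries. How high is the barrier to this shift, and what number does each further level give? How far, and in which direction, does each number stand from that of the geometry's own level? What becomes of the reaction energy?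

Energies are given in electronic energy at B3LYP-D3(BJ)/def2-SVP in the gas phase, unless something else is named, and a barrier is counted from the minimum at the reactant end of the path. For the hydrogen passing from C2 to N4, the calculation finds a barrier in electronic energy above the minimum at the reactant end of the path at B3LYP-D3(BJ)/def2-SVP in the gas phase that comes to 78.2 kcal/mol. A single point on the same structures yields a barrier in electronic energy above the minimum at the reactant end of the path at B3LYP/def2-SVP//B3LYP-D3(BJ)/def2-SVP in the gas phase that comes to 77.9 kcal/mol. The remaining single point gives a barrier in electronic energy above the minimum at the reactant end of the path at M06-2X/def2-TZVP//B3LYP-D3(BJ)/def2-SVP in the gas phase that comes to 77.0 kcal/mol.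

Now the two ends of the path. The optimised minima carry a 23.4 kcal/mol reaction energy in electronic energy between the minima at the two ends of the path at B3LYP-D3(BJ)/def2-SVP in the gas phase. The first single point gives a 23.3 kcal/mol reaction energy in electronic energy between the minima at the two ends of the path at B3LYP/def2-SVP//B3LYP-D3(BJ)/def2-SVP in the gas phase. The second yields a 22.5 kcal/mol reaction energy in electronic energy between the minima at the two ends of the path at M06-2X/def2-TZVP//B3LYP-D3(BJ)/def2-SVP in the gas phase.

Now the shifts of the barrier against the level of the geometry. In electronic energy in the gas phase, the change from B3LYP-D3(BJ)/def2-SVP to B3LYP/def2-SVP//B3LYP-D3(BJ)/def2-SVP moves the barrier, counted from the minimum at the reactant end of the path, by 0.2 kcal/mol, which counts as about the same. For the second single point, in electronic energy in the gas phase, the change from B3LYP-D3(BJ)/def2-SVP to M06-2X/def2-TZVP//B3LYP-D3(BJ)/def2-SVP lowers the barrier, counted from the minimum at the reactant end of the path, by 1.2 kcal/mol.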